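A: The forecaster thought of charge the moment it saw `C1=C(c2ccc(cc2)Cl)CC[N:4](CCC(c2ccc(cc2)Cl)=O)C1.[CH3:6][Br:9]>>O=C(CC[N@@+:4]1([CH3:6])CC=C(c2ccc(Cl)cc2)CC1)c1ccc(Cl)cc1.[Br-:9]`.

B: The drawing shows an SN2 attack on an alkyl halide by a tertiary amine. What did the charge mean for the forecast?

A: The forecaster reasoned that two neutral molecules give an ammonium cation and a bromide anion. It argued that only the attraction within the pair would steady the growing separation. It concluded that this would make the step hard.

B: What did it count in the step's favour?

A: It judged the methyl carbon open to attack. It judged bromide a good leaving group, and it judged N4 a fairly basic nitrogen. The forecaster thought that the two chloroaryl rings and the ketone could help carry the developing dipole.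

B: And the cost of joining two molecules into one?

A: The forecaster assumed that this cost would come on top of the electronic barrier. Those two contributions were the basis of its figure.

B: What did it picture for the geometry at the saddle point?

A: The forecaster reasoned that bromide could leave only once substantial charge had built up, so C6-Br9 should be much stretched. N4-C6 should be short at the same point, the forecaster thought.

B: Now the calculation. What lies behind its numbers?

A: Both geometries and energies are those of OrbMol v2 (a neural network potential). The measure is gas-phase free energy (low modes treated after Grimme, at 298 K and 1 atm), from the isolated molecules, unless noted.

B: How high is the step?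

A: The computed step has a barrier that comes to 34.8 kcal/mol. The blind guess of 25.0 kcal/mol for the barrier proved 9.8 kcal/mol too low. The path started from one starting conformer.

B: Now the two bonds. What is there to say on their character?

A: GFN2-xTB yielded the Wiberg bond orders and the charges. The computed structure carries N4-C6 with a bond order of 0.37 at the saddle point and C6-Br9 with a bond order of 0.57.

B: Give me the lengths of the breaking bond.

A: The calculation gives C6-Br9 at 1.94 Å at the reactant end and C6-Br9 at 2.45 Å at the transition state. The guess of 2.50 Å for C6-Br9 turned out 0.05 Å too long.

B: And the forming bond?

A: The optimised structures give N4-C6 measuring 1.50 Å in the path's last minimum and N4-C6 at 1.98 Å in the transition state. The guess of 2.05 Å for N4-C6 lay 0.07 Å too long. The potential was built to copy ωB97M-V with def2-TZVPD.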